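Student: In this ring closure, has the new bond between the methylene end of the methoxy diene and the aldehyde carbon come further at the transition state than the new bond between the methoxy-bearing carbon and the aldehyde oxygen?

Tutor: Here is the reaction as drawn: `CO/[CH:5]=[CH:1]/[CH:2]=[CH2:8].C=C[CH:3]=[O:4]>>C=C[C@@H:3]1[CH2:8][CH:2]=[CH:1][C@H:5](OC)[O:4]1`. A butadiene with a methoxy group at one end meets the carbon-oxygen double bond of an aldehyde that also bears a vinyl group, and a six-membered ring with one oxygen atom closes. Two bonds form, C8-C3 and C5-O4. Partner A is `[CH2:8]=[CH:2]/[CH:1]=[CH:5]/OC`, which bears C1, C2, C5 and C8, and partner B is `C=C[CH:3]=[O:4]`, which bears C3 and O4. In the calculation the reactant end of the path is one complex in which the two partners lie side by side.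

In the order reactant end of the path, transition state, product end, the bonds that change have these Wiberg orders (IAO basis, at B3LYP-D3(BJ)/def2-SVP): C8-C3 0.00, 0.49, 0.98; C5-O4 0.00, 0.29, 0.97; C2-C1 1.11, 1.48, 1.92; C8-C2 1.89, 1.36, 1.03; C1-C5 1.75, 1.35, 0.99; C3-O4 1.85, 1.39, 0.92.

For the two new bonds of the ring, of the bonds that form or break, C8-C3, which forms, has come furthest at the transition state, 50% of its change in bond order, and C5-O4, which forms, least, 30%. C8 is the methylene end of the diene and C3 the aldehyde carbon, which keeps its vinyl group in the product. The diene carbons and the carbonyl group both have to change shape on the way: to reach its shape at the transition state partner A needs 28.1 kcal/mol of electronic energy and partner B 15.1 kcal/mol at B3LYP-D3(BJ)/def2-SVP in the gas phase: the larger part of the distortion is partner A's. Against that cost the calculation sets an electronic interaction energy of -26.5 kcal/mol between the two distorted partners at the transition state at B3LYP-D3(BJ)/def2-SVP in the gas phase.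

In e, and once more in the order reactant end of the path, transition state, product end, the labelled atoms bear these IAO charges, at B3LYP-D3(BJ)/def2-SVP: C8 -0.32, -0.30, -0.26; C2 -0.12, -0.09, -0.13; C1 -0.22, -0.21, -0.17; C5 0.08, 0.21, 0.27; C3 0.26, 0.17, 0.09; O4 -0.40, -0.51, -0.41.

O4 is the aldehyde oxygen, which becomes the ring oxygen of the product, and at the transition state O4 is more negative than at the reactant end of the path, by 0.11 e, and than at the product end, by 0.10 e. C5 is the diene carbon that bears the methoxy group and ends the step between two oxygen atoms, and on the way to the transition state C5 has become more positive by 0.13 e: the largest such shift among the labelled atoms.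

The Wiberg orders of an atom's own changing bonds, summed at the reactant end of the path, then at the transition state, then at the product end: O4 (C5-O4 and C3-O4): 1.85, 1.68, 1.89, with its lowest value at the transition state; C5 (C5-O4 and C1-C5): 1.75, 1.64, 1.96, with its lowest value at the transition state.

Lowest at the transition state, by 0.10 or more against both ends, in 95, neither lowest nor highest by that much in 5, highest in 0: that is how the sum of the orders of an atom's changing bonds stands in every 100 labelled atoms, in the steps computed for this set as this one was, that have two or more such bonds and are more negative at the transition state than at either end of the path; O4 is among the 95 with the lowest sum at the transition state.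

For the endo closure of the ring through C8-C3 and C5-O4 the computed path has a barrier of 20.8 kcal/mol in electronic energy above the separated molecules at ωB97M-V/def2-TZVP//B3LYP-D3(BJ)/def2-SVP in the gas phase.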